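In `c1ccc([C:3]#[N+:1][CH2-:9])cc1.c1cc([C:8]#[CH:2])co1>>c1ccc([C:3]2=[N:1][CH2:9][C:8](c3ccoc3)=[CH:2]2)cc1`, are C3-C2 and C9-C8 the bonds that have to be made, and does anything have to be broken?

As drawn, from left to right, this step is a 1,3-dipolar cycloaddition of a nitrile ylide to an alkyne.

Yes: C3-C2 and C9-C8 are the two new bonds of the product, and the drawing marks no bond as broken. Two molecules stand on the left. One is the nitrile ylide. Its C3 carries a phenyl ring and is triply bonded to N1, which bears a formal positive charge. N1 is also bonded to C9, a methylene carbon with a formal negative charge. The other molecule is the alkyne, with C2 at the end of the chain and one hydrogen on that carbon. Its C8 carries a furan ring, attached through a ring carbon that has no bond to the ring oxygen.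

One neutral molecule stands on the right, and its five-membered ring holds one nitrogen atom and four carbon atoms. C2-C8 is drawn as a triple bond in the alkyne and as a double bond in the product. C3 is doubly bonded to N1 in the product, and its three neighbours are N1, C2 and a carbon of the phenyl ring. C8 has three carbon neighbours: C2, C9 and a carbon of the furan ring. C9 is a methylene carbon with neighbours N1 and C8, and neither C9 nor N1 bears a formal charge on this side.

One set of geometries, optimised at B3LYP-D3(BJ)/def2-SVP, serves both levels; all energies are electronic energies in the gas phase; a reaction energy is the difference between the separate, relaxed molecules of the two sides.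

For this step the calculation gives a reaction energy of -95.0 kcal/mol at B3LYP-D3(BJ)/def2-SVP and of -97.7 kcal/mol at ωB97M-V/def2-TZVP; that is a shift of -2.7 kcal/mol.

Within the class, over 296 counted steps, the median shift is -2.9 kcal/mol, with eight of ten between -4.5 kcal/mol and -2.2 kcal/mol; this step is among those counted and lies inside that span.

As to a further step of the class, the estimate of the reaction energy at ωB97M-V/def2-TZVP is the value at B3LYP-D3(BJ)/def2-SVP less 2.9 kcal/mol, allowing 1.6 kcal/mol (how far the span above reaches from its median); such a margin covers the move from one level to the other and says nothing of the error left at the second.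

Worked on this step, -95.0 kcal/mol less 2.9 kcal/mol makes -97.9 kcal/mol; the value computed at ωB97M-V/def2-TZVP is -97.7 kcal/mol, a gap of 0.2 kcal/mol, inside the margin.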